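What sits on or next to the reacting atoms of `O=[S:3]1(=O)[CH2:6][C:7](c2cccnc2)=[C:8](C(F)(F)F)[CH2:9]1>>O=[S:3]=O.FC(F)(F)[C:8]([C:7](c1cccnc1)=[CH2:6])=[CH2:9]`? The sulfur S3 bears two doubly bonded oxygens and is singly bonded to the methylene carbons C6 and C9. C6 is bonded to C7, which carries a pyridyl group, attached through a ring carbon with one carbon between it and the ring nitrogen. C9 is bonded to C8, which carries a trifluoromethyl group. C7 and C8 share a double bond and bear no hydrogen. S3, C6, C7, C8 and C9 make up a five-membered ring.

The step drawn here, read from left to right, is a cheletropic loss of sulfur dioxide from a 3-sulfolene to a diene.

Are the two carbon partners of sulfur equivalent? Each carries two hydrogens, but the groups on their neighbours differ, and C6 and C9 are distinct carbons as drawn.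

Which bonds to sulfur break? C6-S3 breaks, and C9-S3 breaks. The ring opens at S3 on both sides, and S3 with its two oxygens makes up the small product, in which sulfur is doubly bonded to each oxygen.

What becomes of the four ring carbons? C6-C7 rises to a double bond. C8-C9 rises to a double bond. C7-C8 drops to a single bond. The product is an open chain running C6, C7, C8, C9, with C6 and C9 as its methylene ends.

The structures are the gas-phase ones throughout, and a solvent model is laid on them in single-point calculations; as its zero a barrier has the reactant at its lowest located minimum; every barrier here is an electronic energy at B3LYP-D3(BJ)/def2-SVP. The barrier of this step is 20.1 kcal/mol in the gas phase, 21.1 kcal/mol in a conductor-like polarizable continuum model of toluene: a change of +1.0 kcal/mol.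

Looking at all 494 counted steps of this class, the barrier shifts by a median of +0.7 kcal/mol, in eight of ten steps by +0.1 kcal/mol to +1.2 kcal/mol; this step belongs to those counted and lies within that span.

Where a further step of this class comes in, the estimate of the barrier in the conductor-like model of toluene is the value in the gas phase plus 0.7 kcal/mol; the margin that goes with the estimate is 0.6 kcal/mol (so far does the span reach from its median); no error of a continuum model is in that margin, only the spread of the shift; more than half of the median shift is margin here (0.6 kcal/mol of 0.7 kcal/mol): the direction carries to a further step, the size much less so.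

For the step at hand, 20.1 kcal/mol plus 0.7 kcal/mol gives 20.8 kcal/mol; computed in the conductor-like model of toluene, the barrier is 21.1 kcal/mol, and that leaves 0.3 kcal/mol, inside the margin; without the 0.7 kcal/mol of the rule the gap is 1.0 kcal/mol. On the same geometries the more reliable ωB97M-V/def2-TZVP gives this step a gas-phase barrier of 34.3 kcal/mol.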